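Let us begin with what sits on the reacting atoms, and we draw the cyclopropyl case on the board: `C1CC1[N+:4](=[CH2:7])[O-:5].FC(F)(F)C[C:6]#[CH:3]>>FC(F)(F)C[C:6]1=[CH:3][O:5][N:4](C2CC2)[CH2:7]1`. In the nitrone `[CH2:7]=[N+:4]([O-:5])C1CC1`, N4 carries the formal positive charge and O5 the formal negative charge. C7 is a bare methylene end, with nothing on it but hydrogens. In the alkyne `[CH:3]#[C:6]CC(F)(F)F`, C3 is the terminal carbon and keeps its hydrogen, while C6 bears a methylene that carries the trifluoromethyl group.

Now we follow the arrows. Two bonds form, C7-C6 and O5-C3, and the reacting atoms make a ring of five atoms at the transition state. C7-N4 drops to a single bond, and C3-C6 drops from a triple to a double bond. What we get is `FC(F)(F)C[C:6]1=[CH:3][O:5][N:4](C2CC2)[CH2:7]1`, where N4, O5, C3, C6 and C7 close a five-membered ring.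

All of this stays the same from member to member. The only change is the group on N4, and we write the other three nitrones next to the first: `[CH2:7]=[N+:4]([O-:5])CC`, `[CH2:7]=[N+:4]([O-:5])CC(=O)OC` and `[CH2:7]=[N+:4]([O-:5])c1ccccc1`. That group stands on the atom between C7 and O5, and it takes part in neither forming bond. We can sort the four as drawn. Cyclopropyl and ethyl are plain hydrocarbon groups joined to N4 through a saturated carbon. The (methoxycarbonyl)methyl group also arrives through a saturated carbon, but that methylene carries the ester group. Phenyl is joined to N4 through a carbon of its six-membered ring.

What would one make of this with only the drawings to go on? The forecaster reasoned that the fluorines pull density out of the triple bond, and that the filled orbital of the nitrone should then govern the reaction. It reasoned that an alkyl group on N4 would push density into the nitrone and raise that orbital, which would lower the barrier. The forecaster expected that cyclopropyl would do this a little better than ethyl, since its ring bonds should donate well. The ester in the (methoxycarbonyl)methyl group should withdraw density and lower the filled orbital, and that member would then stand above the two plain alkyl groups. The forecaster expected that phenyl would have the highest barrier, since conjugation should stabilize the reactant and would be largely given up in the product.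

Now we need energies. The setting, unless another is named: electronic energy, ωB97M-V/def2-TZVP//B3LYP-D3(BJ)/def2-SVP, the gas phase, with a barrier measured from the separated molecules.

The blind forecast that the barriers would rise in the order the cyclopropyl member, the ethyl member, the (methoxycarbonyl)methyl member and the phenyl member does not hold: in rising order of the barrier in electronic energy above the separated molecules at ωB97M-V/def2-TZVP//B3LYP-D3(BJ)/def2-SVP in the gas phase: the (methoxycarbonyl)methyl member, 9.4 kcal/mol, and the phenyl member, 10.2 kcal/mol, about the same; the ethyl member, 12.9 kcal/mol, and the cyclopropyl member, 13.7 kcal/mol, about the same. The whole spread comes to a range of 4.3 kcal/mol between the lowest and the highest value of the barrier in electronic energy above the separated molecules at ωB97M-V/def2-TZVP//B3LYP-D3(BJ)/def2-SVP in the gas phase in the series.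

Let us look at the bonds at the saddle point, and here by bond order is meant the Wiberg bond order in the IAO basis, by charge the IAO charge, at B3LYP-D3(BJ)/def2-SVP. How far have C7-C6 and O5-C3 come by then? The transition state is early in all four members. On average the two forming bonds stand at 33% of their change in bond order at the transition state of the cyclopropyl member, and on average the two forming bonds stand at 32% of their change in bond order at the transition state of the ethyl member. On average the two forming bonds stand at 30% of their change in bond order at the transition state of the (methoxycarbonyl)methyl member, and on average the two forming bonds stand at 29% of their change in bond order at the transition state of the phenyl member.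

How evenly do the two forming bonds share the work? The optimised structures carry a synchronicity of 0.92 at the transition state of the cyclopropyl member and a synchronicity of 0.94 at the transition state of the ethyl member. Next to these we write a synchronicity of 0.95 at the transition state of the (methoxycarbonyl)methyl member and a synchronicity of 0.92 at the transition state of the phenyl member.

One quantity remains for the board, the energy between the two sides of the equation. In rising order of the reaction energy in electronic energy between the separate, relaxed molecules of the two sides at ωB97M-V/def2-TZVP//B3LYP-D3(BJ)/def2-SVP in the gas phase: the (methoxycarbonyl)methyl member, -54.3 kcal/mol, and the phenyl member, -54.2 kcal/mol, about the same; the cyclopropyl member, -51.9 kcal/mol, and the ethyl member, -51.2 kcal/mol, about the same.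

Does the reaction energy go along with the barrier here?

Among the four members, in every pair that differs in both, the lower barrier in electronic energy above the separated molecules at ωB97M-V/def2-TZVP//B3LYP-D3(BJ)/def2-SVP in the gas phase goes with the lower reaction energy between the separate, relaxed molecules of the two sides.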